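`[CH2:2]=[S+:6][O-:5].CC(C)C(=O)[CH:7]=[CH2:4]`

Bonds to make in this step: C2-C7 and O5-C4, in `[CH2:2]=[S+:6][O-:5].CC(C)C(=O)[CH:7]=[CH2:4]>>CC(C)C(=O)[C@@H:7]1[CH2:2][S:6][O:5][CH2:4]1`. The step drawn here, read from left to right, is a 1,3-dipolar cycloaddition of a sulfine (a thiocarbonyl oxide) to an alkene. On the left stands the sulfine `[CH2:2]=[S+:6][O-:5]`, with C2 as a methylene end double-bonded to S6. S6 carries the positive formal charge and O5, single-bonded to S6, the negative one. Its partner is the alkene `[CH2:4]=[CH:7]C(=O)C(C)C`, a ketone as well: C4 is the methylene end of the double bond, and C7 bears one hydrogen and the carbonyl carbon, whose remaining substituent is an isopropyl group. The new bond C2-C7 joins the carbon of the sulfine to the alkene carbon bearing the carbonyl group, and the new bond O5-C4 joins the oxygen of the sulfine to the methylene end of the alkene. C2-S6 drops to a single bond, and C7-C4 drops to a single bond. No atom leaves its partner. The product `CC(C)C(=O)[C@H:7]1[CH2:4][O:5][S:6][CH2:2]1` is a neutral ring of five atoms, with one sulfur, one oxygen and three carbons. In it C2 is the methylene between C7 and S6, and C4 the methylene between C7 and O5. C7 is a stereocentre, drawn as one configuration, and the only ring atom with a substituent. The geometries come from B3LYP-D3(BJ)/def2-SVP and stay the same at both levels; all energies are electronic energies in the gas phase; by reaction energy is meant the difference between the separate, relaxed molecules of the two sides. For this step the calculation gives a reaction energy of -43.5 kcal/mol at B3LYP-D3(BJ)/def2-SVP and of -34.6 kcal/mol at ωB97M-V/def2-TZVP; the shift is +8.9 kcal/mol. Among the 512 steps counted for this class, the median shift is +8.1 kcal/mol, with eight of ten between +6.5 kcal/mol and +9.6 kcal/mol; among those counted, this step lies inside that span. With a further step of this class in hand, the estimate of the reaction energy at ωB97M-V/def2-TZVP is the value at B3LYP-D3(BJ)/def2-SVP plus 8.1 kcal/mol, usually to within 1.6 kcal/mol, as far as that span reaches from the median; such a margin covers the move from one level to the other and says nothing of the error left at the second. Applied to this step, the rule turns -43.5 kcal/mol into -35.4 kcal/mol (plus 8.1 kcal/mol); the value computed at ωB97M-V/def2-TZVP is -34.6 kcal/mol, 0.8 kcal/mol away, inside the margin.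

How often such an estimate holds was counted on some computed cases of the class; for further cases it may hold less often.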